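Which bonds change when this one molecule falls apart into two imines, and what barrier do two kinds of calculation give for the step? As drawn in `C=[N:2][CH2:6][N:9](C)[CH3:3]>>C[N:9]=[CH2:6].C=[N:2][CH3:3]`, N2 carries a methylene end through its double bond and a single bond to C6, while N9 carries C6, the methyl carbon C3 and a second methyl group. The bonds that change in this step: a carbon-nitrogen bond forms, two carbon-nitrogen bonds break and a carbon-nitrogen single bond becomes a double bond; the members of its class, steps that start from one molecule, drawn from a public data set and recomputed here, share this pattern. In the steps of one class the same bonds change and the same ones share an atom; the members have at most 10 non-hydrogen atoms. The reactant is an open chain in which C6, bearing two hydrogens, links the imine nitrogen N2 to the amine nitrogen N9. Neither nitrogen bears a hydrogen, and no atom in any of the three structures carries a formal charge. The methyl group on C3 passes from one nitrogen to the other: C3-N9 breaks and C3-N2 forms. C6-N2 breaks, and C6-N9 rises to a double bond. At the saddle point the reacting atoms N2, C3, N9 and C6 form a ring of four atoms, and its four sides are the four bonds that change. The two products have one and the same structure as drawn, built from different atoms: in one, N2 now bears C3, and in the other, C6 is a methylene end on N9. Gas phase, electronic energies, barriers from the minimum at the reactant end of the path; the geometries come from B3LYP-D3(BJ)/def2-SVP. This step's barrier reads 82.5 kcal/mol at B3LYP-D3(BJ)/def2-SVP and 87.5 kcal/mol at ωB97M-V/def2-TZVP, a move by +5.0 kcal/mol. Over 162 steps of the class, computed alike, that change has a median of +0.1 kcal/mol; its middle eight tenths run from -2.4 kcal/mol to +4.5 kcal/mol: this step lies over the upper end of that span. The class's median move is small, +0.1 kcal/mol, so it is the allowance that counts; for a next step computed alike expect the barrier at ωB97M-V/def2-TZVP within 4.4 kcal/mol of its barrier at B3LYP-D3(BJ)/def2-SVP plus the class's median: of the steps counted, eight of ten or more bear that out. Taken as it is, this step's barrier at B3LYP-D3(BJ)/def2-SVP misses the one at ωB97M-V/def2-TZVP by 5.0 kcal/mol; the class's median added gives a sum of 82.6 kcal/mol, 4.9 kcal/mol away: outside the allowance. The 162 steps counted include this step.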